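The forecaster had the two drawn structures, the list of bonds that change, and the method that was to be used. It had no energy, no optimised geometry and no bond order to lean on. So the place to start is with what the drawings alone tell anyone.

The reactant is `[H]/N=C/ON`, written with labels as `[H]/[N:8]=[CH:3]/O[NH2:1]`. An oxygen atom links the carbon C3 to the amino nitrogen N1, and C3 carries a double bond to the imine nitrogen N8. The product is `[NH-:1]/[O+]=[CH:3]\[NH2:8]`. Here the former H1 sits on N8, the oxygen is drawn with a positive formal charge and a double bond to C3, and N1 is drawn with a negative formal charge. The bond N1-H1 breaks and the bond N8-H1 forms. The hydrogen goes from one end of the chain to the other, and the reacting atoms H1, N1, the oxygen, C3 and N8 close a ring of five atoms at the transition state.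

From that picture the forecaster reasoned as follows. It thought that the small ring would force the hydrogen to travel along a bent line between the two nitrogens. The forecaster argued that the product, with its separated formal charges and nothing around it to steady them, should lie high above the neutral reactant. The forecaster concluded that the transition state should therefore look like the product, with H1 already close to N8 and pulled away from N1. The forecaster judged that the amino group would give up its hydrogen reluctantly, and that the imine nitrogen would take it up without much eagerness. With charge expected to build along the way, a costly climb was guessed.

Now to the optimised saddle point, beginning with the new bond. The calculation places N8-H1 at 1.11 Å at the transition state, against N8-H1 at 1.03 Å at the product end of the path. The blind forecast of 1.18 Å for N8-H1 at the transition state was 0.07 Å too long, which counts as a hit. The old bond is next. It starts with N1-H1 at 1.03 Å at the reactant end of the path, and the saddle point has N1-H1 at 1.60 Å at the transition state. For this distance, the forecast of 1.38 Å for N1-H1 was 0.22 Å too short.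

Lengths are one way to ask where the hydrogen is; bond orders are another. A word on definitions: the charges are IAO charges and the bond orders are of Wiberg's kind, in the IAO basis, at B3LYP-D3(BJ)/def2-SVP. The saddle point shows an N8-H1 bond order of 0.65 at the transition state and an N1-H1 bond order of 0.24. The carbon-nitrogen bond next to the arriving hydrogen takes part as well, with a C3-N8 bond order of 1.45. Counted as shares of the whole change, N8-H1 has made 81% of its change in bond order, and N1-H1 has made 80% of its change in bond order. At the transition state, N8-H1 and N1-H1 are about equally far along. As to the course of the path, along the path the bonds change in one stage. On where the saddle point lies between the two ends, the blind forecast that the transition state would be late holds: the saddle point is late.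

The charges tell where the electrons go while the hydrogen moves. The nitrogen that gives up H1 has a charge of -0.36 e on N1 at the reactant end of the path and a charge of -0.56 e on N1 at the transition state. The nitrogen that receives it has a charge of -0.51 e on N8 at the reactant end of the path and a charge of -0.45 e on N8 at the transition state. The hydrogen itself carries a charge of 0.26 e on H1 at the reactant end of the path and a charge of 0.28 e on H1 at the transition state.

What remains is the cost. For the energies, the level is ωB97M-V/def2-TZVP//B3LYP-D3(BJ)/def2-SVP in the gas phase and the energies are given in electronic energy, unless something else is named; a barrier is counted from the minimum at the reactant end of the path. The two minima are separated by a 31.8 kcal/mol reaction energy in electronic energy between the minima at the two ends of the path at ωB97M-V/def2-TZVP//B3LYP-D3(BJ)/def2-SVP in the gas phase. The climb to the saddle point comes out as a 32.7 kcal/mol barrier in electronic energy above the minimum at the reactant end of the path at ωB97M-V/def2-TZVP//B3LYP-D3(BJ)/def2-SVP in the gas phase. The blind forecast of 40.0 kcal/mol for the barrier in electronic energy above the minimum at the reactant end of the path at ωB97M-V/def2-TZVP//B3LYP-D3(BJ)/def2-SVP in the gas phase was 7.3 kcal/mol too high.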